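Study notes, one step to keep: `C[C@@H:8]1[CH:7]=[C:9](C2CC2)[CH2:5][S:3]1(=O)=O>>C/[CH:8]=[CH:7]/[C:9](C1CC1)=[CH2:5].O=[S:3]=O`.

The forecaster thought that the ring would shed sulfur dioxide in one concerted event. The step drawn here, read from left to right, is a cheletropic loss of sulfur dioxide from a 3-sulfolene to a diene.

Reading the drawing for myself. The drawn ring has five atoms. S3 carries two oxygens and is bonded to C8 and C5. C8 bears a methyl group and one hydrogen, C5 is an unsubstituted methylene, and C7 carries one hydrogen. The cyclopropyl group hangs on C9, and C7 and C9 share the ring double bond. C8-S3 and C5-S3 break, C7-C9 drops to a single bond, and C8-C7 and C9-C5 rise to double bonds. The carbons of the diene run C8, C7, C9, C5, with the methyl group at one end and the methylene at the other.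

Now the forecast, item by item. The forecaster reasoned that the substituents would make the cleavage unequal. It thought that C8 could better support partial radical or cationic character than the plain methylene C5. The forecaster expected C8-S3 to be considerably longer than C5-S3 at the transition state. The forecaster assumed a larger stretch on C8-S3 and a smaller one on C5-S3. On the barrier the forecaster argued that two bonds to sulfur must be largely broken on the way up. It reasoned that the alkyl groups would lower that cost relative to an unsubstituted ring. It thought that the cyclopropyl group would stabilise the developing diene through its bent bonds. A single figure for the free energy barrier would have to weigh those points against each other. From the two stretches the forecaster inferred that the transition state would be central.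

Now to the calculation, starting from the bond at the methyl end. The optimised structures have C8-S3 measuring 1.86 Å at the reactant end of the path and C8-S3 measuring 2.48 Å at the transition state. The forecast of 2.60 Å for C8-S3 was 0.12 Å too long, which counts as a hit.

Over to the methylene end. Here the optimised structures show C5-S3 measuring 1.84 Å at the reactant end of the path and C5-S3 measuring 2.13 Å at the transition state. The forecast of 2.35 Å for C5-S3 was 0.22 Å too long. Side by side, C5-S3 at the transition state, 2.13 Å, is shorter than C8-S3, 2.48 Å.

Next, how the electrons have moved, with one convention to note down: bond orders are Wiberg bond orders in the IAO basis and charges are IAO charges, at B3LYP-D3(BJ)/def2-SVP. The two breaking bonds come with C8-S3 with a bond order of 0.27 at the transition state and C5-S3 with a bond order of 0.46. Along the carbon chain the calculation has C8-C7 with a bond order of 1.41, C9-C5 with a bond order of 1.27 and C7-C9 with a bond order of 1.46.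

Turning those orders into progress along each bond, C8-S3 stands at 64% of its change in bond order, and C5-S3 stands at 42% of its change in bond order. On average the two breaking bonds stand at 53% of their change in bond order. The two bonds also come with a synchronicity of 0.79 at the transition state. The blind forecast that the transition state would be central holds: the saddle point is central. At the transition state, C8-S3 is further along than C5-S3. As for the course of the path, along the path the bonds change in one stage.

Charges come next, atom by atom. The calculation pairs S3 with a charge of 1.90 e at the reactant end of the path with S3 with a charge of 1.50 e at the transition state. Likewise the methyl end has C8 with a charge of -0.27 e at the reactant end of the path with C8 with a charge of -0.12 e at the transition state. The methylene end has C5 with a charge of -0.44 e at the reactant end of the path with C5 with a charge of -0.37 e at the transition state.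

Energies are the last item, and they need their convention written down: unless something else is named, an energy here is a free energy (low modes after Grimme, 1 M) at ωB97M-V/def2-TZVP on geometries from B3LYP-D3(BJ)/def2-SVP in the gas phase, and a barrier is counted from the minimum at the reactant end of the path. For the step as a whole, the calculation arrives at a reaction energy of 9.8 kcal/mol in free energy (low modes after Grimme, 1 M) between the minima at the two ends of the path at ωB97M-V/def2-TZVP//B3LYP-D3(BJ)/def2-SVP in the gas phase.

Two continuum media get a look next. Going from the gas phase to the SMD (solvation model based on density) continuum model of acetonitrile at B3LYP-D3(BJ)/def2-SVP, in electronic energy, moves the barrier, counted from the reactant at its lowest located minimum, by 0.7 kcal/mol, which counts as about the same. Going from the gas phase to the SMD (solvation model based on density) continuum model of toluene at B3LYP-D3(BJ)/def2-SVP, in electronic energy, moves the barrier, counted from the reactant at its lowest located minimum, by 0.4 kcal/mol, which counts as about the same.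

Now the climb itself, method by method. With the saddle point and the minima on both sides kept as optimised at B3LYP-D3(BJ)/def2-SVP, the barrier in free energy (low modes after Grimme, 1 M) above the minimum at the reactant end of the path in the gas phase comes to 15.8 kcal/mol at B3LYP-D3(BJ)/def2-SVP, 18.5 kcal/mol at B3LYP/6-31G(d), 20.9 kcal/mol at B3LYP-D3(BJ)/def2-TZVP, 26.7 kcal/mol at M06-2X/6-31G(d) and 30.4 kcal/mol at ωB97M-V/def2-TZVP. The blind forecast of 31.0 kcal/mol for the barrier in free energy (low modes after Grimme, 1 M) above the minimum at the reactant end of the path at ωB97M-V/def2-TZVP//B3LYP-D3(BJ)/def2-SVP in the gas phase was 0.6 kcal/mol too high, which counts as a hit.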